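The bonds that have to be made and broken are read off the labelled reaction `O=[c:2]1[o:9][c:7](-c2ccccc2F)[n:6][s:5]1>>O=[C:2]=[O:9].Fc1ccccc1[C:7]#[N+:6][S-:5]`. As drawn, from left to right, this step is a loss of carbon dioxide from a 1,3,4-oxathiazol-2-one to a nitrile sulfide. Two bonds break, C7-O9 and S5-C2, and no bond forms between atoms that are apart in the reactant; what is made is bond order, in C7-N6 and in C2-O9. The reactant `O=[c:2]1[o:9][c:7](-c2ccccc2F)[n:6][s:5]1` is a neutral molecule built on a five-membered ring of C2, O9, C7, N6 and S5. C2 is the carbonyl carbon of this ring: it carries an exocyclic oxygen, which has no label, and it is bonded within the ring to O9 and S5. O9 is the ring oxygen and bridges C2 and C7. C7 is bonded to O9 and N6, and the drawing makes its link to N6 a double bond. C7 also carries the one substituent of the ring, a phenyl group with fluorine on the carbon next to the point of attachment. N6 stands between C7 and S5, S5 stands between N6 and C2, and neither bears a substituent. The ring holds no hydrogen atom; the only hydrogens lie on the phenyl group. Neither the fluorine nor the phenyl ring takes part in a listed change. C7-O9 and S5-C2 are the two ring bonds that join C2 and O9 to C7, N6 and S5, so breaking both divides the ring into two molecules. In carbon dioxide, `O=[C:2]=[O:9]`, C2 bears two double bonds to oxygen, one of them to O9. In the other product, `Fc1ccccc1[C:7]#[N+:6][S-:5]`, C7-N6 is drawn as a triple bond, N6 carries a formal positive charge, and S5, now terminal, carries a formal negative charge. In this class one molecule passes through the saddle point; level, geometries and harmonic frequencies: B3LYP-D3(BJ)/def2-SVP; an ideal gas, 298.15 K, 1 atm; barriers count from the reactant at its lowest located minimum. A Gibbs free energy of activation adds to the electronic barrier the changes in zero-point energy, thermal enthalpy and, times minus the temperature, entropy. This reaction's barrier: 32.2 kcal/mol in electronic energy, 28.7 kcal/mol in free energy; the correction is -3.5 kcal/mol. By itself the entropy term is -2.0 kcal/mol: on one molecule's way to the saddle point, translation and nearly all rotation stay as they were. Four in five of 197 counted reactions of the class show a correction from -4.0 kcal/mol to -2.9 kcal/mol, median -3.4 kcal/mol; here it lies inside that range. What to try on a further reaction of the class: take off 3.4 kcal/mol, allow a margin of 0.6 kcal/mol; at least four cases in five stayed inside that. Here: 32.2 kcal/mol less 3.4 kcal/mol leaves 28.8 kcal/mol, against 28.7 kcal/mol computed: 0.1 kcal/mol apart, inside the margin.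

How often such an estimate holds was counted on some computed cases of the class; for further cases it may hold less often.

This step's electronic barrier is better taken from ωB97M-V/def2-TZVP, which on the same geometries gives 39.8 kcal/mol.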